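Notes for later, on one saddle point. The step as drawn: `CO[C@:4]12[CH:5]=[CH:2][C@H:9]([C:8](=O)[O:1]1)[CH:6]=[C:7]2C>>CO[c:4]1[cH:5][cH:2][cH:9][cH:6][c:7]1C.O=[C:8]=[O:1]`. On the left, C4 carries the methoxy group and is bonded to O1, to C5 and to C7. Its neighbour C7 carries the methyl group. C9 carries one hydrogen and is bonded to the carbonyl carbon C8, to C2 and to C6. C8 and O1 make a two-atom bridge from C9 to C4. The six carbons C4, C5, C2, C9, C6 and C7 make a six-membered ring with two drawn double bonds, C2-C5 and C6-C7. Two bonds break: C9-C8 and C4-O1. The bridge leaves as carbon dioxide, where O1-C8 rises to a double bond, and the six-membered ring remains as the benzene ring of the product, with the methoxy and methyl groups on neighbouring carbons.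

The step drawn here, read from left to right, is a retro-Diels-Alder loss of carbon dioxide from the bicyclic adduct of a 2-pyrone and an alkyne.

The saddle point and the minima on both sides were optimised once, at B3LYP-D3(BJ)/def2-SVP in gas phase, and every other level here is a single point on those geometries. So what is open? How high is the barrier at the geometry's own level, what does each other level do to it, and what reaction energy does each level give?

The level is B3LYP-D3(BJ)/def2-SVP in the gas phase, the energies are given in electronic energy and a barrier is counted from the reactant at its lowest located minimum, unless something else is named. Shifts come before barriers. Taking the basis set alone, with B3LYP-D3(BJ)/def2-SVP as the reference, B3LYP-D3(BJ)/def2-TZVP//B3LYP-D3(BJ)/def2-SVP gives a barrier, counted from the reactant at its lowest located minimum, that is 1.9 kcal/mol lower, in electronic energy in the gas phase. For the next functional there are two basis sets, and with the first of them, with B3LYP-D3(BJ)/def2-SVP as the reference, M06-2X/6-31G(d)//B3LYP-D3(BJ)/def2-SVP gives a barrier, counted from the reactant at its lowest located minimum, that is 5.6 kcal/mol higher, in electronic energy in the gas phase. With the second of them, with B3LYP-D3(BJ)/def2-SVP as the reference, M06-2X/def2-TZVP//B3LYP-D3(BJ)/def2-SVP gives a barrier, counted from the reactant at its lowest located minimum, that is 4.4 kcal/mol higher, in electronic energy in the gas phase. For a third functional, with B3LYP-D3(BJ)/def2-SVP as the reference, PBE0-D3(BJ)/def2-TZVP//B3LYP-D3(BJ)/def2-SVP gives a barrier, counted from the reactant at its lowest located minimum, that is 1.6 kcal/mol higher, in electronic energy in the gas phase. For a fourth, with B3LYP-D3(BJ)/def2-SVP as the reference, ωB97X-D/def2-SVP//B3LYP-D3(BJ)/def2-SVP gives a barrier, counted from the reactant at its lowest located minimum, that is 4.1 kcal/mol higher, in electronic energy in the gas phase.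

Now the barriers themselves, in that same order of levels. Level after level on the same structures (the saddle point and the minima on both sides, from B3LYP-D3(BJ)/def2-SVP), the barrier in electronic energy above the reactant at its lowest located minimum in the gas phase reads 7.6 kcal/mol at B3LYP-D3(BJ)/def2-SVP, 5.7 kcal/mol at B3LYP-D3(BJ)/def2-TZVP, 13.2 kcal/mol at M06-2X/6-31G(d), 12.0 kcal/mol at M06-2X/def2-TZVP, 9.2 kcal/mol at PBE0-D3(BJ)/def2-TZVP and 11.7 kcal/mol at ωB97X-D/def2-SVP.

Last question: what does each level give for the reaction as a whole, from the bicyclic molecule to the two products? The reference entry is a reaction energy of -45.3 kcal/mol at B3LYP-D3(BJ)/def2-SVP in the gas phase, in electronic energy, between the separate, relaxed molecules of the two sides. Its partner in the other basis set is a reaction energy of -50.4 kcal/mol at B3LYP-D3(BJ)/def2-TZVP//B3LYP-D3(BJ)/def2-SVP in the gas phase, in electronic energy, between the separate, relaxed molecules of the two sides. The next functional offers a reaction energy of -38.1 kcal/mol at M06-2X/6-31G(d)//B3LYP-D3(BJ)/def2-SVP in the gas phase, in electronic energy, between the separate, relaxed molecules of the two sides, and its second basis set offers a reaction energy of -43.2 kcal/mol at M06-2X/def2-TZVP//B3LYP-D3(BJ)/def2-SVP in the gas phase, in electronic energy, between the separate, relaxed molecules of the two sides. The third functional offers a reaction energy of -42.2 kcal/mol at PBE0-D3(BJ)/def2-TZVP//B3LYP-D3(BJ)/def2-SVP in the gas phase, in electronic energy, between the separate, relaxed molecules of the two sides. The fourth offers a reaction energy of -41.5 kcal/mol at ωB97X-D/def2-SVP//B3LYP-D3(BJ)/def2-SVP in the gas phase, in electronic energy, between the separate, relaxed molecules of the two sides.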